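`O=[C:6]=[C:1](OC(F)(F)F)/[CH:8]=[CH:9]\[CH:4]=[CH2:3]`

The ketene carbon C6 is bonded to its oxygen and to C1, and C1 carries the group that varies: a trifluoromethoxy group in `[CH2:3]=[CH:4]/[CH:9]=[CH:8]\[C:1](=[C:6]=O)OC(F)(F)F` and a hydrogen in `[CH2:3]=[CH:4]/[CH:9]=[CH:8]\[CH:1]=[C:6]=O`. From C1 a chain runs through C8, C9 and C4 to the methylene carbon C3. In the ring closure C6-C3 forms. The varied group stands next to C6, the atom that gains this bond. C6-C1 drops to a single bond, C8-C9 drops to a single bond and C4-C3 drops to a single bond, while C1-C8 rises to a double bond and C9-C4 rises to a double bond. The drawn products, `O=C1CC=CC=C1OC(F)(F)F` and `O=C1C=CC=CC1`, each have a six-membered ring with a carbonyl group.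

The forecaster reasoned that C3 would attack C6 as an electrophilic centre. The trifluoromethoxy group should pull density out of the ketene unit and should make C6 a better acceptor. Some charge should shift from the diene toward the ketene in the transition state, and that shift should stabilize the forming bond. The oxygen lone pair was thought to donate weakly into C1 and to be mildly destabilizing for the reactant. Both effects were expected to act in the same direction. The forecaster concluded that the trifluoromethoxy member would have the lower barrier, and it guessed a value for the gap. Energies are given in electronic energy at ωB97M-V/def2-TZVP//B3LYP-D3(BJ)/def2-SVP in the gas phase, unless something else is named, and a barrier is counted from the reactant at its lowest located minimum. The blind forecast that the trifluoromethoxy member would have the lower barrier holds: the barrier in electronic energy above the reactant at its lowest located minimum at ωB97M-V/def2-TZVP//B3LYP-D3(BJ)/def2-SVP in the gas phase for the hydrogen member, 13.8 kcal/mol, is higher than that for the trifluoromethoxy member, 7.7 kcal/mol. On the size of the gap, the blind forecast of 2.0 kcal/mol for the gap by which the trifluoromethoxy member would lie below the other, both barriers taken in electronic energy above the reactant at its lowest located minimum at ωB97M-V/def2-TZVP//B3LYP-D3(BJ)/def2-SVP in the gas phase, came out 4.1 kcal/mol too small. In the calculation, the barrier in electronic energy above the reactant at its lowest located minimum at ωB97M-V/def2-TZVP//B3LYP-D3(BJ)/def2-SVP in the gas phase of the trifluoromethoxy member lies 6.1 kcal/mol below that of the hydrogen member.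

What do the two transition states look like? By bond order is meant the Wiberg bond order in the IAO basis, by charge the IAO charge, at B3LYP-D3(BJ)/def2-SVP. The transition state is early in both members. The bond to measure is C6-C3, the one bond that forms. In the optimised structures, C6-C3 at the transition state of the trifluoromethoxy member, 2.36 Å, is longer than that bond at the transition state of the hydrogen member, 2.23 Å. Its two end atoms come next: the two members are about the same in the charge on C6 and the charge on C3, all at the transition state. At the end of the step, with the ring closed, the reaction energy in electronic energy between the separate, relaxed molecules of the two sides at ωB97M-V/def2-TZVP//B3LYP-D3(BJ)/def2-SVP in the gas phase for the hydrogen member, -26.1 kcal/mol, is higher than that for the trifluoromethoxy member, -36.1 kcal/mol. A second pair of barriers comes from the geometry calculations themselves: the barrier in electronic energy above the reactant at its lowest located minimum at B3LYP-D3(BJ)/def2-SVP in the gas phase for the trifluoromethoxy member, 6.3 kcal/mol, is lower than that for the hydrogen member, 11.3 kcal/mol. Does the C6-C3 distance at the transition state go along with the barrier in this pair?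

In this pair the lower barrier in electronic energy above the reactant at its lowest located minimum at ωB97M-V/def2-TZVP//B3LYP-D3(BJ)/def2-SVP in the gas phase goes with the longer C6-C3 distance at the transition state.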